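Start with the bonds, and read them straight off the drawing: `CC(C)/[CH:6]=[S+:7]/[O-:4].FC(F)(F)[CH:8]=[CH2:9]>>CC(C)[C@H:6]1[S:7][O:4][CH2:9][C@H:8]1C(F)(F)F`. Two bonds have to be made, C6-C8 and O4-C9. C6-S7 drops to a single bond, and so does C8-C9. What do you see on the atoms? In the sulfine, C6 bears the isopropyl group, S7 carries the formal plus charge and O4 the formal minus charge. In the alkene, C8 bears the trifluoromethyl group and C9 is a methylene end. So C6 meets C8, and O4 meets C9.

The step drawn here, read from left to right, is a 1,3-dipolar cycloaddition of a sulfine (a thiocarbonyl oxide) to an alkene.

What closes here? Walk round the product: C6, S7, O4, C9, C8 and back to C6, a ring of five atoms. And at the saddle point? There the reacting atoms form a ring of five atoms, and the shape is endo.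

Where does the geometry come from? The saddle point and the minima on both sides were optimised at B3LYP-D3(BJ)/def2-SVP, and every other level you meet today is a single point on those geometries. Two questions are open. How high is the barrier at each level, and how far apart do the numbers lie from one level to the next?

To set the convention: unless something else is named, an energy here is an electronic energy at B3LYP-D3(BJ)/def2-SVP in the gas phase, and a barrier is counted from the separated molecules. The calculation has a barrier in electronic energy above the separated molecules at B3LYP-D3(BJ)/def2-SVP in the gas phase that comes to 6.5 kcal/mol. Now take the two other levels with the basis set of the optimisation. One of them gives a barrier in electronic energy above the separated molecules at B3LYP/def2-SVP//B3LYP-D3(BJ)/def2-SVP in the gas phase that comes to 15.7 kcal/mol. The other gives a barrier in electronic energy above the separated molecules at ωB97X-D/def2-SVP//B3LYP-D3(BJ)/def2-SVP in the gas phase that comes to 11.6 kcal/mol. Two levels with a different basis set remain. Here you find a barrier in electronic energy above the separated molecules at PBE0-D3(BJ)/def2-TZVP//B3LYP-D3(BJ)/def2-SVP in the gas phase that comes to 16.5 kcal/mol. The last level in the line gives a barrier in electronic energy above the separated molecules at ωB97M-V/def2-TZVP//B3LYP-D3(BJ)/def2-SVP in the gas phase that comes to 19.0 kcal/mol.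

What about the two ends of the step, how far apart do they lie? Start again at the geometry's own level, with a reaction energy of -44.1 kcal/mol in electronic energy between the separate, relaxed molecules of the two sides at B3LYP-D3(BJ)/def2-SVP in the gas phase. Next comes a reaction energy of -34.9 kcal/mol in electronic energy between the separate, relaxed molecules of the two sides at B3LYP/def2-SVP//B3LYP-D3(BJ)/def2-SVP in the gas phase. The same line of levels continues with a reaction energy of -49.3 kcal/mol in electronic energy between the separate, relaxed molecules of the two sides at ωB97X-D/def2-SVP//B3LYP-D3(BJ)/def2-SVP in the gas phase. Then you have a reaction energy of -32.5 kcal/mol in electronic energy between the separate, relaxed molecules of the two sides at PBE0-D3(BJ)/def2-TZVP//B3LYP-D3(BJ)/def2-SVP in the gas phase. The line closes with a reaction energy of -33.1 kcal/mol in electronic energy between the separate, relaxed molecules of the two sides at ωB97M-V/def2-TZVP//B3LYP-D3(BJ)/def2-SVP in the gas phase.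

Now go back to the barrier, and write each level's difference from the geometry's own level beside it. Which way, and by how much? Begin with the same basis set: set against B3LYP-D3(BJ)/def2-SVP, B3LYP/def2-SVP//B3LYP-D3(BJ)/def2-SVP raises the barrier, counted from the separated molecules, by 9.2 kcal/mol, both in electronic energy in the gas phase. Take the next level in the line: set against B3LYP-D3(BJ)/def2-SVP, ωB97X-D/def2-SVP//B3LYP-D3(BJ)/def2-SVP raises the barrier, counted from the separated molecules, by 5.1 kcal/mol, both in electronic energy in the gas phase. Turn then to the other basis set: set against B3LYP-D3(BJ)/def2-SVP, PBE0-D3(BJ)/def2-TZVP//B3LYP-D3(BJ)/def2-SVP raises the barrier, counted from the separated molecules, by 10.0 kcal/mol, both in electronic energy in the gas phase. And for the final entry, set against B3LYP-D3(BJ)/def2-SVP, ωB97M-V/def2-TZVP//B3LYP-D3(BJ)/def2-SVP raises the barrier, counted from the separated molecules, by 12.5 kcal/mol, both in electronic energy in the gas phase.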